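`CO[C-:9]([CH:4]=[CH2:1])[N+:6]#[C:7]C>>CO[C:9]1=[CH:4][CH2:1][C:7](C)=[N:6]1`

`C[C-:9]([CH:4]=[CH2:1])[N+:6]#[C:7]C>>C[C:9]1=[CH:4][CH2:1][C:7](C)=[N:6]1`

Each of the two reactions drawn here, read from left to right, is a 1,5-electrocyclisation of a C-vinyl nitrile ylide.

The methoxy member and the methyl member share one open chain of five atoms, C1, C4, C9, N6 and C7 in that order, with a vinyl unit at the C1 end and a triple bond at the C7 end. C9 carries the formal negative charge and N6 the formal positive charge, and a methyl group sits on C7 in both. The two ends of the chain join in the same way: C7-C1 forms as the one new bond, and no bond breaks. As drawn, C9-C4 rises to a double bond, C4-C1 drops to a single bond and N6-C7 drops from a triple to a double bond. The one group that differs sits on C9: a methoxy group in the methoxy member, a methyl group in the methyl member. C9 is neither end of the new bond; it lies one atom from each end, with C4 toward C1 and N6 toward C7. Each product is a neutral five-membered ring holding one nitrogen atom.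

No structure is optimised anew for either level: the geometries are those of B3LYP-D3(BJ)/def2-SVP; the numbers compared are electronic energies in the gas phase; both members' barriers are counted from the reactant at its lowest located minimum; gaps of 1.0 kcal/mol or less are left uncalled. For the methoxy member the barrier at B3LYP-D3(BJ)/def2-SVP is 10.1 kcal/mol, for the methyl member it is 13.3 kcal/mol: the methoxy member has the lower barrier, by 3.2 kcal/mol. At ωB97M-V/def2-TZVP the barrier is 7.8 kcal/mol for the methoxy member and 10.2 kcal/mol for the methyl member; the methoxy member's is the lower by 2.4 kcal/mol. From B3LYP-D3(BJ)/def2-SVP to ωB97M-V/def2-TZVP the methoxy member's barrier moves by -2.3 kcal/mol and the methyl member's by -3.1 kcal/mol; taken as the methyl member's barrier less the methoxy member's, the gap is +3.2 kcal/mol at B3LYP-D3(BJ)/def2-SVP and +2.4 kcal/mol at ωB97M-V/def2-TZVP, a move of 0.8 kcal/mol. Over 112 counted pairs, made of 98 reactions of this class, barriers move by 2.3 kcal/mol in the median, gaps by 0.4 kcal/mol, each taken without its sign; in eight of ten pairs the gap moves by 0.8 kcal/mol at most; among the 57 pairs with a called gap at B3LYP-D3(BJ)/def2-SVP the order is the same at ωB97M-V/def2-TZVP for 44, the other way round for none and too close to call for 13; this pair is one of those counted. Turning to a further pair of the class, what the gap is at B3LYP-D3(BJ)/def2-SVP serves as the estimate at ωB97M-V/def2-TZVP, and eight of ten stay within 0.8 kcal/mol of that; against a gap's 0.4 kcal/mol, a barrier's own median move is 2.3 kcal/mol: twice as much or more; how true either level is lies outside these numbers. For this pair the gap's move is 0.8 kcal/mol: within the 0.8 kcal/mol that covers eight cases of ten; the order of the two holds, with the methoxy member the lower at B3LYP-D3(BJ)/def2-SVP as at ωB97M-V/def2-TZVP.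

How often such an estimate holds was counted on some computed cases of the class; for further cases it may hold less often.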